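I read the drawing before anything else: `[N-:7]=[N+:1]=[O:3].CC[C:8]1=[CH:9]CCCC1>>CC[C@:8]12CCCC[C@H:9]1[O:3][N:1]=[N:7]2`. C8 carries the ethyl group and a ring methylene. C9, its partner in the double bond, carries one hydrogen and a ring methylene. Both sit in a six-membered ring. The other molecule is a chain of three atoms: N7 at one end, N1 in the middle, O3 at the other end. I pair the ends of the chain with the two ring carbons. N7 goes to C8, and N7-C8 forms. O3 goes to C9, and O3-C9 forms. C9-C8 drops to a single bond. O3-N1 drops to a single bond. A new five-membered ring of C8, C9, O3, N1 and N7 closes, fused to the old ring. The step drawn here, read from left to right, is a 1,3-dipolar cycloaddition of nitrous oxide to an alkene.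

What height should I brace for? The forecaster reasoned that nitrous oxide would be a reluctant partner. It expected bending the cumulated chain toward the saddle point to be costly. It thought the orbital match with an ordinary alkene should be weak. The forecaster judged that the substituted end at C8 would help. It expected the new quaternary carbon and the ring fusion to raise the barrier. The forecaster reasoned that two new sigma bonds in place of a pi bond and weak dipole bonds should release energy. It expected the stable dipole and the new fused ring to eat into that gain.

Now I need a first energy, and I fix my terms. The level is ωB97M-V/def2-TZVP//B3LYP-D3(BJ)/def2-SVP in the gas phase, the energies are given in electronic energy and a barrier is counted from the separated molecules, unless something else is named. At the saddle point the reacting atoms form a ring of five atoms. The calculation finds a 29.7 kcal/mol barrier above the separated molecules, in electronic energy at ωB97M-V/def2-TZVP//B3LYP-D3(BJ)/def2-SVP in the gas phase. As for the height of that climb, the blind forecast of 29.0 kcal/mol for the barrier in electronic energy above the separated molecules at ωB97M-V/def2-TZVP//B3LYP-D3(BJ)/def2-SVP in the gas phase proved 0.7 kcal/mol too low, which counts as a hit.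

I keep the saddle point and change the kind of energy. My first stop is a 30.6 kcal/mol barrier above the separated molecules, in electronic energy with zero-point energy at ωB97M-V/def2-TZVP//B3LYP-D3(BJ)/def2-SVP in the gas phase. The enthalpy of activation is the difference in enthalpy between the saddle point and the separated molecules. Here I get a 29.9 kcal/mol barrier above the separated molecules, in enthalpy at ωB97M-V/def2-TZVP//B3LYP-D3(BJ)/def2-SVP in the gas phase. Next I land on a 41.9 kcal/mol barrier above the separated molecules, in free energy (harmonic, 1 atm) at ωB97M-V/def2-TZVP//B3LYP-D3(BJ)/def2-SVP in the gas phase. Swapping the treatment of the low modes brings a 42.0 kcal/mol barrier above the separated molecules, in free energy (low modes after Grimme, 1 atm) at ωB97M-V/def2-TZVP//B3LYP-D3(BJ)/def2-SVP in the gas phase. Next I go back to the harmonic modes and change the standard state. That leaves a 40.0 kcal/mol barrier above the separated molecules, in free energy (harmonic, 1 M) at ωB97M-V/def2-TZVP//B3LYP-D3(BJ)/def2-SVP in the gas phase. Both changes at once yield a 40.1 kcal/mol barrier above the separated molecules, in free energy (low modes after Grimme, 1 M) at ωB97M-V/def2-TZVP//B3LYP-D3(BJ)/def2-SVP in the gas phase.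

The method is the next thing I vary. Keeping the structures of the saddle point and of the minima on both sides as B3LYP-D3(BJ)/def2-SVP gave them, the barrier in electronic energy above the separated molecules in the gas phase is 24.2 kcal/mol at B3LYP-D3(BJ)/def2-SVP, 27.8 kcal/mol at B3LYP-D3(BJ)/def2-TZVP, 27.9 kcal/mol at PBE0-D3(BJ)/def2-TZVP and 29.7 kcal/mol at ωB97M-V/def2-TZVP. I note two shifts against the level of the geometry. Set against B3LYP-D3(BJ)/def2-SVP, B3LYP-D3(BJ)/def2-TZVP//B3LYP-D3(BJ)/def2-SVP raises the barrier, counted from the separated molecules, by 3.6 kcal/mol; both barriers are in electronic energy in the gas phase. Set against B3LYP-D3(BJ)/def2-SVP, PBE0-D3(BJ)/def2-TZVP//B3LYP-D3(BJ)/def2-SVP raises the barrier, counted from the separated molecules, by 3.7 kcal/mol; both barriers are in electronic energy in the gas phase.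

Now I turn to where the step leads. The step shows a reaction energy that comes to -2.3 kcal/mol between the minima at the two ends of the path, in electronic energy at B3LYP-D3(BJ)/def2-SVP in the gas phase. It also shows a reaction energy that comes to -9.1 kcal/mol between the minima at the two ends of the path, in electronic energy at ωB97M-V/def2-TZVP//B3LYP-D3(BJ)/def2-SVP in the gas phase. The calculation adds a reaction energy that comes to -13.3 kcal/mol between the separate, relaxed molecules of the two sides, in electronic energy at ωB97M-V/def2-TZVP//B3LYP-D3(BJ)/def2-SVP in the gas phase. The blind forecast of -12.0 kcal/mol for the reaction energy in electronic energy between the separate, relaxed molecules of the two sides at ωB97M-V/def2-TZVP//B3LYP-D3(BJ)/def2-SVP in the gas phase proved 1.3 kcal/mol too high, which counts as a hit.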